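Which bonds change in the step `Cl[C:9]#[N+:4][O-:7].CO/[CH:1]=[CH:8]/C=O>>CO[C@H:1]1[C:9](Cl)=[N:4][O:7][C@@H:8]1C=O`, and how high is its barrier?

As drawn, a chlorine atom sits on C9 of `[O-][N+]#CCl`, a methoxy group sits on C1 of `CO/[CH:1]=[CH:8]/C=O`, and a formyl group sits on C8 of the same molecule.

The step drawn here, read from left to right, is a 1,3-dipolar cycloaddition of a nitrile oxide to an alkene.

The nitrile oxide is a chain of three atoms, C9, N4 and O7. C9 is joined to N4 by a triple bond and N4 to O7 by a single bond, with a formal positive charge on N4 and a formal negative charge on O7. Chlorine is the one substituent on C9, and the chain ends at O7.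

The alkene has a double bond between C1 and C8, and each of these two carbons carries one hydrogen. C1 is bonded to the oxygen of the methoxy group, while C8 is bonded to the carbon of the formyl group. The two groups are drawn trans across the double bond.

Two bonds form: C9-C1 joins the chlorine-bearing carbon to the methoxy-bearing carbon, and O7-C8 joins the oxygen end of the nitrile oxide to the formyl-bearing carbon. In the same step C9-N4 drops to a double bond and C1-C8 drops to a single bond.

The product `CO[C@H:1]1[C:9](Cl)=[N:4][O:7][C@@H:8]1C=O` is a single uncharged molecule with a new five-membered ring made of C1, C9, N4, O7 and C8. In that ring C9 bears chlorine and C1, C1 bears the methoxy group, C8 bears the formyl group and O7, and C1 and C8 are drawn as stereocentres.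

Gas phase, electronic energies, barriers from the separated molecules; the geometries come from B3LYP-D3(BJ)/def2-SVP.

The barrier of this step: 7.3 kcal/mol at B3LYP-D3(BJ)/def2-SVP; 10.8 kcal/mol at B3LYP-D3(BJ)/def2-TZVP; the move, +3.5 kcal/mol.

Of its class 1,453 steps are computed alike: for them that move has a median of +2.9 kcal/mol, and eight of ten lie between +2.1 kcal/mol and +4.0 kcal/mol: this step lies inside that span.

Add the class's median to a barrier at B3LYP-D3(BJ)/def2-SVP: in eight of ten or more of these steps the sum lay within 1.1 kcal/mol of the barrier at B3LYP-D3(BJ)/def2-TZVP; on a next step of the class allow for as much.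

This step's own sum, 10.2 kcal/mol, misses its barrier at B3LYP-D3(BJ)/def2-TZVP by 0.6 kcal/mol: within the allowance.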